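Two molecules meet in this step. In `Fc1ccccc1[C:6]#[N+:9][S-:8]`, C6 carries a phenyl ring with a fluorine on the ring carbon next to the point of attachment. C6 is joined by a triple bond to N9, which bears a formal positive charge, and N9 is bonded to S8, which bears a formal negative charge. In `CO[C:2]#[CH:5]`, C2 carries the oxygen of a methoxy group, C5 carries a hydrogen, and a triple bond joins C2 to C5.

The drawing on the right-hand side is `CO[c:2]1[c:6](-c2ccccc2F)[n:9][s:8][cH:5]1`. As drawn, from left to right, this step is a 1,3-dipolar cycloaddition of a nitrile sulfide to an alkyne. Two bonds form: C6-C2 and S8-C5. In the drawn product, C2 keeps its methoxy group and stands beside C6, which keeps the fluorinated phenyl ring. C5 keeps its hydrogen and stands beside S8, and N9 stays bonded to S8. The product holds a five-membered ring. The fluorine and the methoxy group stand outside that ring, and neither new bond touches them.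

What the drawings leave open is the energy along the way to this ring, and where on the path its two new bonds stand. Two conventions hold from here on. Energies are given in electronic energy at B3LYP-D3(BJ)/def2-SVP in the gas phase, unless something else is named, and a barrier is counted from the complex of the two partners. Throughout, the bond orders are of Wiberg's kind, in the IAO basis.

How long are C6-C2 and S8-C5 near the start of the stretch in which the bonds change, and what is the energy there? 2% into the stretch of the path in which the bonds change, the electronic energy at B3LYP-D3(BJ)/def2-SVP in the gas phase stands at 11.3 kcal/mol above the complex of the two partners; C6-C2 is 2.57 Å long (bond order 0.06), S8-C5 is 2.92 Å long (0.08).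

Where on the path does the transition state lie? The transition state lies at 21% of the stretch of the path in which the bonds change. Judged by how far the bond changes have come, the transition state is early.

How high does this transition state stand? The calculation places it at a 15.0 kcal/mol barrier in electronic energy above the complex of the two partners at B3LYP-D3(BJ)/def2-SVP in the gas phase. Beside that figure stands a 17.0 kcal/mol barrier in electronic energy above the complex of the two partners at ωB97M-V/def2-TZVP//B3LYP-D3(BJ)/def2-SVP in the gas phase.

The path has a single stage. How long are C6-C2 and S8-C5 near the close of the stretch, and what is the energy there? 98% into the stretch of the path in which the bonds change, the electronic energy at B3LYP-D3(BJ)/def2-SVP in the gas phase stands at 63.0 kcal/mol below the complex of the two partners; C6-C2 is 1.47 Å long (bond order 1.11), S8-C5 is 1.90 Å long (1.07).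

In the calculation, the point at 98% of that stretch is not the path's end: its energy stands 14.6 kcal/mol above the minimum at the product end of the path. The step as a whole comes out at a -77.6 kcal/mol reaction energy in electronic energy between the minima at the two ends of the path at B3LYP-D3(BJ)/def2-SVP in the gas phase. B3LYP-D3(BJ)/def2-SVP puts this step's reaction energy too high: on the same geometries ωB97M-V/def2-TZVP gives -87.3 kcal/mol.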